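Here is our molecule on the board. `[C:5](=[N:6]/Nc1cc2oc(-c3ccccc3)cc(c2cc1)=O)(/[N:7]1[CH2:4][CH2:10][N:8]([CH2:9][CH2:2]1)[C:3]([O:1]CC)=O)C(=O)C` We start at the phenyl ring, step onto the fused chromone, and leave it through the amino nitrogen that leads to N6. From N6 we cross the double bond to C5, which carries the acetyl group, and reach N7, a ring nitrogen. The ring is a piperazine: N7, C4, C10, N8, C9, C2, with N8 bearing the ethyl carbamate through C3. The moving part runs C10-C4-N7-C2-C9-N8, around the ring. What happens here is a piperazine ring leaving its chair.

The forecaster reasoned that N8, bearing the ethyl carbamate, gave its lone pair to the carbonyl at C3 and sat nearly flat, which already distorted the chair at that end. It judged N7 only partly conjugated with the C5-N6 double bond, since the crowded C5 probably twisted it out of full overlap and left it moderately pyramidal. Flat nitrogens, it argued, cost less torsionally on leaving the chair, as fewer eclipsed hydrogen pairs developed around them than around ring carbons, so the penalty ought to fall below that of the all-carbon ring. It placed most of the remaining strain in eclipsing across C2-C9 and C4-C10. It had both substituents stay roughly pseudo-equatorial, with the flat carbamate fitting well in the twist-boat and the N7 group gaining a little relief, and it dismissed the chromone and phenyl portion as a spectator. Its barrier therefore came out somewhat below the carbocyclic value, and its twist-boat sat above the chair, the substituents offsetting only part of the strain.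

Both energies and geometries come from OrbMol v2, a neural network potential. We follow the ring from start to finish. From the chair the ring passes to a boat-like form. The potential imitates ωB97M-V with def2-TZVPD. The ring's puckering amplitude moves from 0.54 Å through 0.58 Å at the top to 0.74 Å. Now we walk back out to the ring's substituents. The twist about N7-C5 (zero when flat) is about 50° at the top. The departure from flat about C3-N8 measures about 0° at the top. Gas-phase electronic energy is meant, measured from the starting minimum. We climb, and the path crosses a saddle point 7.6 kcal/mol above the start. The barrier is that of one initial conformer. On the barrier the forecaster gave 9.0 kcal/mol, which is 1.4 kcal/mol too high. The second minimum sits 4.9 kcal/mol above the first. That leaves a return barrier of 2.7 kcal/mol. For end minus start the forecast came to 4.0 kcal/mol, 0.9 kcal/mol too low. Other ways out of this chair, and the other chair, were not computed.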